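Which bonds have to be made and broken in `Cl[C:5]#[N+:4][O-:9].COC(=O)[C:1]#[C:8]C(F)(F)F>>COC(=O)[c:1]1[c:5](Cl)[n:4][o:9][c:8]1C(F)(F)F`, and what sits at the atoms that carry them?

As drawn, from left to right, this step is a 1,3-dipolar cycloaddition of a nitrile oxide to an alkyne.

Two bonds have to be made, C5-C1 and O9-C8, and both are new on the product side. No pair of atoms bonded on the left is parted on the right, so no bond is gone outright. The triple bonds C5-N4 and C1-C8 of the reactants stand as ring bonds in the product.

The nitrile oxide `Cl[C:5]#[N+:4][O-:9]` is a chain of three reacting atoms: C5 carries a chlorine atom, N4 a formal positive charge and O9 a formal negative charge. The alkyne `COC(=O)[C:1]#[C:8]C(F)(F)F` has a group at each end: C1 carries the methyl ester group, joined through its carbonyl carbon, and C8 carries the trifluoromethyl group. None of the reacting atoms carries a hydrogen. As drawn, the oxygen end of the nitrile oxide bonds to the carbon with the trifluoromethyl group, and its carbon end to the carbon with the ester group.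

The product `COC(=O)[c:1]1[c:5](Cl)[n:4][o:9][c:8]1C(F)(F)F` is an isoxazole, a neutral ring of five atoms running C1, C5, N4, O9, C8 and back to C1. The formal charges on N4 and O9 are gone.

The comparison is of electronic energies in the gas phase; a reaction energy is the difference between the separate, relaxed molecules of the two sides; the two levels differ in how the energy is computed, not in the structures: the geometries are those of B3LYP-D3(BJ)/def2-SVP.

The reaction energy of this step is -92.7 kcal/mol at M06-2X/def2-TZVP, -97.5 kcal/mol at ωB97M-V/def2-TZVP: the reaction energy shifts by -4.8 kcal/mol.

Among the 231 steps counted for this class, the same change of level shifts the reaction energy by -4.8 kcal/mol in the median, by -5.4 kcal/mol to -3.9 kcal/mol in eight of ten; this step, one of those counted, lies inside that span.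

As to a further step of the class, the reaction energy at ωB97M-V/def2-TZVP is estimated as the one at M06-2X/def2-TZVP less 4.8 kcal/mol, give or take 0.9 kcal/mol, that span's farthest reach from its median; it is the shift's spread that the margin measures: how near either level comes to the true value is another matter.

On this step -92.7 kcal/mol less 4.8 kcal/mol gives -97.5 kcal/mol, which is the value computed at ωB97M-V/def2-TZVP to the tenth.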